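Start with what the drawing hands you: `C/[CH:2]=[CH:4]\CO.C1CC1[C:7](=[O:8])[O:10][OH:1]>>C[C@H:2]1[C@@H:4](CO)[O:1]1.C1CC1[C:7]([OH:8])=[O:10]`. Look at the alkene carbons. C2 carries a methyl group, C4 carries a hydroxymethyl group, and each of them bears one hydrogen besides. Now look at the other molecule. C7 is bonded to a carbon of a cyclopropane ring, with O8 doubly bonded to it and O10 singly bonded to it; O10 is joined to O1, and O1 bears H1. The step drawn here, read from left to right, is an epoxidation of an alkene by a peracid (the Prilezhaev reaction).

What must change? O1 parts from O10 and goes over to the alkene: O1-O10 breaks, while C2-O1 and C4-O1 form. H1 moves across to O8: O1-H1 breaks and H1-O8 forms. In the same step C2-C4 drops to a single bond, O10-C7 rises to a double bond and C7-O8 drops to a single bond.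

All of this passes through one saddle point. How high is it? And is there one answer, or several, depending on the kind of energy you count? Fix the convention at the start: energies are given in electronic energy at ωB97M-V/def2-TZVP//B3LYP-D3(BJ)/def2-SVP in the gas phase and a barrier is counted from the separated molecules, unless something else is named.

Take the bare electronic energy: the step has a 17.7 kcal/mol barrier above the separated molecules, in electronic energy at ωB97M-V/def2-TZVP//B3LYP-D3(BJ)/def2-SVP in the gas phase. What comes on top of that? A molecule keeps some vibrational energy even in its lowest vibrational state. With that term included, the step shows an 18.1 kcal/mol barrier above the separated molecules, in electronic energy with zero-point energy at ωB97M-V/def2-TZVP//B3LYP-D3(BJ)/def2-SVP in the gas phase. Going from electronic energy to electronic energy with zero-point energy at B3LYP-D3(BJ)/def2-SVP in the gas phase moves the barrier, counted from the separated molecules, by 0.4 kcal/mol: the two values count as about the same.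

What about enthalpy? Here the step shows a 17.8 kcal/mol barrier above the separated molecules, in enthalpy at ωB97M-V/def2-TZVP//B3LYP-D3(BJ)/def2-SVP in the gas phase. Going from electronic energy to enthalpy at B3LYP-D3(BJ)/def2-SVP in the gas phase moves the barrier, counted from the separated molecules, by 0.1 kcal/mol: the two values count as about the same.

Now turn to free energy. In the calculation the step has a 30.4 kcal/mol barrier above the separated molecules, in free energy (harmonic, 1 atm) at ωB97M-V/def2-TZVP//B3LYP-D3(BJ)/def2-SVP in the gas phase. Going from electronic energy to free energy (harmonic, 1 atm) at B3LYP-D3(BJ)/def2-SVP in the gas phase raises the barrier, counted from the separated molecules, by 12.7 kcal/mol.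

What of the low modes? Treated after Grimme, they give the step a 31.2 kcal/mol barrier above the separated molecules, in free energy (low modes after Grimme, 1 atm) at ωB97M-V/def2-TZVP//B3LYP-D3(BJ)/def2-SVP in the gas phase. Going from electronic energy to free energy (low modes after Grimme, 1 atm) at B3LYP-D3(BJ)/def2-SVP in the gas phase raises the barrier, counted from the separated molecules, by 13.5 kcal/mol.

And the standard state? Keep the harmonic vibrations, change it, and you read a 28.5 kcal/mol barrier above the separated molecules, in free energy (harmonic, 1 M) at ωB97M-V/def2-TZVP//B3LYP-D3(BJ)/def2-SVP in the gas phase. Keep the Grimme treatment, change it, and you read a 29.3 kcal/mol barrier above the separated molecules, in free energy (low modes after Grimme, 1 M) at ωB97M-V/def2-TZVP//B3LYP-D3(BJ)/def2-SVP in the gas phase.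

Where does the step lead? The path shows a -54.5 kcal/mol reaction energy between the minima at the two ends of the path, in electronic energy at B3LYP-D3(BJ)/def2-SVP in the gas phase. The path shows a -53.7 kcal/mol reaction energy between the minima at the two ends of the path, in electronic energy at ωB97M-V/def2-TZVP//B3LYP-D3(BJ)/def2-SVP in the gas phase.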